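The ethyl member is `CC[C@]1(C(=O)OC)C[C@@H:4]2[N:7]=[N:8][C@H:9]1[CH:5]=[N:2]2>>CC[C@]1(C(=O)OC)C[CH:4]=[N:2][CH:5]=[CH:9]1.[N:8]#[N:7]`, and the methoxymethyl member is `COC[C@@]1(C(=O)OC)C[C@H:4]2[N:7]=[N:8][C@@H:9]1[CH:5]=[N:2]2>>COC[C@@]1(C(=O)OC)C[CH:4]=[N:2][CH:5]=[CH:9]1.[N:8]#[N:7]`. Read from left to right, both reactions drawn here are of one class: each is a retro-Diels-Alder loss of dinitrogen from the bridged adduct of an azine and an alkene or allene.

One change between the two structures: the side chain on the quaternary ring carbon is an ethyl group in the ethyl member and a methoxymethyl group in the methoxymethyl member, with an oxygen atom set between the methylene and the terminal methyl. The connectivity of everything else is the same.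

Each reactant is a bicyclic cage with bridgeheads C4 and C9, joined by three bridges of two atoms each. One bridge is the double-bonded nitrogen pair N7 and N8, with N7 on C4 and N8 on C9. The second is the double-bonded pair C5 and N2, with C5 on C9 and N2 on C4. The third is a ring methylene on C4 and the quaternary carbon on C9.

That quaternary carbon carries the changed group and a methyl ester group. It has no bond of its own made or broken. It stands next to C9, which loses a bond, and the ring methylene separates it from C4.

Two bonds break, C9-N8 and N7-C4, and no bond forms between atoms that were apart. C9-C5 rises to a double bond, C4-N2 rises to a double bond, N7-N8 rises to a triple bond, and N2-C5 drops to a single bond.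

The products are dinitrogen, made of N7 and N8, and a six-membered ring of C4, N2, C5, C9, the quaternary carbon and the methylene, which keeps the changed group and the ester group.

Either member's barrier starts from the reactant at its lowest located minimum; no structure is optimised anew for the other kind of energy: geometries and harmonic frequencies are those of B3LYP-D3(BJ)/def2-SVP; no lower barrier is named where the two lie within 1.0 kcal/mol; the level and the medium stay the same throughout: B3LYP-D3(BJ)/def2-SVP, in the gas phase; a zero-point-corrected energy holds the electronic energy and the zero-point energy of the harmonic vibrations. In electronic energy the barrier is 8.1 kcal/mol for the ethyl member and 9.8 kcal/mol for the methoxymethyl member; the gap is 1.7 kcal/mol, and the lower barrier is the ethyl member's. In the zero-point-corrected energy one finds a barrier of 6.1 kcal/mol for the ethyl member and of 8.0 kcal/mol for the methoxymethyl member: the ethyl member has the lower barrier, by 1.9 kcal/mol. The change from electronic energy to the zero-point-corrected energy moves the ethyl member's barrier by -2.0 kcal/mol and the methoxymethyl member's by -1.8 kcal/mol; the gap, the methoxymethyl member's barrier less the ethyl member's, goes from +1.7 kcal/mol to +1.9 kcal/mol: a move of 0.2 kcal/mol. Across 416 counted pairs of 385 reactions in this class, 1.9 kcal/mol is the median size of a barrier's move and 0.1 kcal/mol that of a gap's; eight of ten gaps move by 0.1 kcal/mol or less; of the 71 pairs with a called gap in electronic energy the order is the same in the zero-point-corrected energy for 59, the other way round for none and too close to call for 12; this pair is among those counted. Where a further pair of the class comes in, the gap in the zero-point-corrected energy is usually found within 0.1 kcal/mol of the gap in electronic energy; the barriers themselves move at least twice as far: 1.9 kcal/mol in the median against 0.1 kcal/mol; none of these numbers says how accurate the harmonic treatment is. This pair's own move of the gap, 0.2 kcal/mol, lies beyond the 0.1 kcal/mol that covers eight cases of ten; the order of the two holds, with the ethyl member the lower in electronic energy as in the zero-point-corrected energy.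

How often such an estimate holds was counted on some computed cases of the class; for further cases it may hold less often.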